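Drawing comes first, and the groups on the reacting atoms with it: `N#CC[N:1]=[N+:6]=[N-:4].CC(=O)[C:5]#[CH:7]>>CC(=O)[c:5]1[n:4][n:6][n:1](CC#N)[cH:7]1`. The step drawn here, read from left to right, is a 1,3-dipolar cycloaddition of an azide to an alkyne.

The azide chain runs N1, N6, N4. N1 bears a cyanomethyl group, a methylene joined to a cyano group, and N4 at the far end bears no substituent. N6 in the middle carries the formal plus charge and N4 the formal minus charge. As drawn, N1-N6 and N6-N4 are both double bonds.

The partner is a terminal alkyne with an acetyl group directly on it. C5 is the alkyne carbon bearing the acetyl group, and C7 is the alkyne carbon at the end, bearing a hydrogen. C5-C7 is the triple bond. One reacting carbon therefore carries a carbonyl group directly, while the cyano group stands one carbon away from N1.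

Two bonds form between the molecules. N1-C7 forms, joining the substituted azide nitrogen to the hydrogen-bearing alkyne carbon. N4-C5 forms, joining the bare azide end to the acetyl-bearing carbon. No bond breaks outright: N1-N6, N6-N4 and C5-C7 all remain as bonds, each reduced in order.

What is new in the product is a five-membered ring of three nitrogens and two carbons, with the formal charges of the azide gone. The ring carries the cyanomethyl group on N1, the hydrogen on C7 and the acetyl group on C5.

Counted from the separated molecules: electronic energies, gas phase, geometries from B3LYP-D3(BJ)/def2-SVP throughout. At B3LYP/def2-SVP this step's barrier is 16.2 kcal/mol, at B3LYP-D3(BJ)/def2-SVP 10.8 kcal/mol: a move by -5.4 kcal/mol. Over 131 steps of the class, computed alike, that change has a median of -6.6 kcal/mol; its middle eight tenths run from -8.0 kcal/mol to -5.2 kcal/mol: this step lies inside that span. Add the class's median to a barrier at B3LYP/def2-SVP: in eight of ten or more of these steps the sum lay within 1.4 kcal/mol of the barrier at B3LYP-D3(BJ)/def2-SVP; on a next step of the class allow for as much. For this step too the sum came within the allowance: 9.6 kcal/mol, 1.2 kcal/mol from its barrier at B3LYP-D3(BJ)/def2-SVP; taken as it is, the barrier at B3LYP/def2-SVP misses that at B3LYP-D3(BJ)/def2-SVP by 5.4 kcal/mol; this step is one of the 131 steps counted.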